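`COc1cc([CH:4]=[O:3])cc2cc(C3=CN4CCC3CC4)oc12.[RuH2:5]<-1<-2(<-[C-]#[O+])<-[NH:6](CC[P]1(C(C)C)C(C)C)CC[P]2(C(C)C)C(C)C`

Begin with the aldehyde, your organic partner. Its formyl group, C4 double-bonded to O3, is bound to the benzene ring of a benzofuran. That ring also bears a methoxy group, and the furan ring carries a bicyclic amine with a carbon-carbon double bond in its bridge. Here is the whole step. `COc1cc([CH:4]=[O:3])cc2cc(C3=CN4CCC3CC4)oc12.[RuH2:5]<-1<-2(<-[C-]#[O+])<-[NH:6](CC[P]1(C(C)C)C(C)C)CC[P]2(C(C)C)C(C)C>>COc1cc([CH2:4][O-:3])cc2cc(C3=CN4CCC3CC4)oc12.[RuH+:5]<-1<-2(<-[C-]#[O+])<-[NH:6](CC[P]1(C(C)C)C(C)C)CC[P]2(C(C)C)C(C)C`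

The step is a hydride transfer from ruthenium to a carbonyl carbon, which gives an ion pair. The two molecules make up a single complex at the start. The energies and geometries were produced by a neural network potential, OrbMol v2.

Now read the metal. At the start Ru5 carries carbon monoxide and an amine pincer with two diisopropylphosphino arms. Beside those groups Ru5 holds H5 and a further hydrogen without a label, and the nitrogen of the pincer, N6, holds H6. An arrow in the drawing is a bond whose two electrons come from the ligand.

Which atoms move? In the drawing C4-H5 forms while Ru5-H5 breaks. On the product side of the drawing, O3 carries a negative charge and Ru5 a positive charge.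

The drawing leaves you several questions. How far has H5 travelled at the top? What does H6 do during the transfer? Does H5 part from Ru5? Where do the ions lie at the end? And what does the climb cost?

Can you get distances for the outer points? No bond lengths are given for the start and the end, as too few were checked.

Go to the top, then. C4-H5 is 1.61 Å at the top, and Ru5-H5 is 1.76 Å at the top. Look at H5 between its carbon and its metal. The angle Ru5-H5-C4 is 146° at the top.

Now look at N6 and O3, with H6 between them. O3···H6 is 1.82 Å at the top, and at the top N6-H6 is 1.03 Å. The angle N6-H6-O3 is 156° at the top. And the remaining frame? At the top O3-C4 reads 1.25 Å, and at the top Ru5-N6 reads 2.18 Å.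

Walk on to the last point. At the end H5 still bridges to Ru5, although the drawing gives no bond. At the end H6 is still on N6 and holds O3, and the two ions lie together as a pair.

Turn to the energies. OrbMol v2 aims to copy ωB97M-V/def2-TZVPD, and a small network trained at this level on like steps corrected its electronic energies. The electronic energies contain no zero-point energy, and a hydrogen moves in this step. The zero is the first minimum, in gas-phase electronic energy. What does the climb cost? You pay a barrier of 5.4 kcal/mol. Only one starting arrangement and conformer of the partners was followed. And the balance of the step? The step ends 2.1 kcal/mol above its start. Standing at the last point, you face a return barrier of 3.3 kcal/mol.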